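In the azide `N#CC[N:8]=[N+:4]=[N-:7]` the chain of three nitrogen atoms hangs on a methylene group, and that methylene group carries a cyano group. N8 is the nitrogen bonded to the methylene carbon, N4 is the central nitrogen with the formal positive charge, and N7 is the terminal nitrogen with the formal negative charge. In the alkyne `[CH:2]#[C:9]c1ccccn1` the triple bond lies between C9 and C2. C9 is attached to the ring carbon next to the nitrogen of a pyridine ring, and C2 bears only a hydrogen. The product `N#CCn1nncc1-c1ccccn1` contains a five-membered ring built from three nitrogen atoms and two carbon atoms. Reading the labels in `N#CC[N:8]=[N+:4]=[N-:7].c1ccc([C:9]#[CH:2])nc1>>N#CC[n:8]1[n:4][n:7][cH:2][c:9]1-c1ccccn1` shows how that ring is assembled: N8-C9 forms and N7-C2 forms. The substituted nitrogen thus ends up next to the carbon that carries the pyridyl group, and the two substituents stand on neighbouring ring atoms of the product. No atom leaves either molecule, and no bond between the labelled atoms breaks as drawn.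

Two molecules become one ring in this step. How high is the saddle point above them, and how does that number depend on the level named with it? A convention comes before any energy: what follows is electronic energy at B3LYP-D3(BJ)/def2-SVP in the gas phase wherever nothing else is named, with each barrier counted from the separated molecules. The saddle point and the minima on both sides were optimised at this level, and every other level is a single point on those geometries. At the geometry's own level the calculation finds a barrier of 8.8 kcal/mol in electronic energy above the separated molecules at B3LYP-D3(BJ)/def2-SVP in the gas phase. The ring closure comes with a reaction energy of -80.3 kcal/mol in electronic energy between the separate, relaxed molecules of the two sides at B3LYP-D3(BJ)/def2-SVP in the gas phase.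

What does the second basis set give with the same exchange-correlation treatment? The computed values are a barrier of 8.0 kcal/mol in electronic energy above the separated molecules at B3LYP-D3(BJ)/6-31G(d)//B3LYP-D3(BJ)/def2-SVP in the gas phase and a reaction energy of -81.0 kcal/mol in electronic energy between the separate, relaxed molecules of the two sides at B3LYP-D3(BJ)/6-31G(d)//B3LYP-D3(BJ)/def2-SVP in the gas phase. As for the shift, going from B3LYP-D3(BJ)/def2-SVP to B3LYP-D3(BJ)/6-31G(d)//B3LYP-D3(BJ)/def2-SVP, in electronic energy in the gas phase, moves the barrier, counted from the separated molecules, by 0.8 kcal/mol, which counts as about the same.

What does the remaining level give? Its single points yield a barrier of 13.0 kcal/mol in electronic energy above the separated molecules at ωB97X-D/def2-SVP//B3LYP-D3(BJ)/def2-SVP in the gas phase, beside a reaction energy of -86.5 kcal/mol in electronic energy between the separate, relaxed molecules of the two sides at ωB97X-D/def2-SVP//B3LYP-D3(BJ)/def2-SVP in the gas phase. Set against the level of the geometry, going from B3LYP-D3(BJ)/def2-SVP to ωB97X-D/def2-SVP//B3LYP-D3(BJ)/def2-SVP, in electronic energy in the gas phase, raises the barrier, counted from the separated molecules, by 4.2 kcal/mol. Outside that comparison, ωB97M-V/def2-TZVP, which benchmarks usually find more accurate, gives this step a barrier of 15.5 kcal/mol and a reaction energy of -78.5 kcal/mol on the same geometries.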